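Begin at the reactant end of the path and believe only what the drawing shows: `C[S@:1](=O)c1ncco1.Clc1ccc([C:8](=[O:2])[O:3][OH:5])cc1>>C[S@:1](=O)(c1ncco1)=[O:5].Clc1ccc([C:8]([OH:2])=[O:3])cc1`. The step drawn here, read from left to right, is an oxidation of a sulfoxide to a sulfone by a peracid.

On the left, S1 carries a methyl group, a plain oxygen and a five-membered ring holding one nitrogen and one oxygen. In the peracid, C8 stands on a chlorine-bearing benzene ring. C8 is double-bonded to O2 and single-bonded to O3, O3 is joined to O5, and O5 carries H5. On the right, S1 bears two oxygens and the former H5 sits on O2.

The drawing demands four bond changes. S1-O5 forms and H5-O2 forms; O5-H5 breaks and O5-O3 breaks. So O5 passes from the peracid to S1, and H5 passes from O5 to O2. C8-O2 drops to a single bond and O3-C8 rises to a double bond. A drawing is silent on timing and on height, and a sceptic asks about both.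

Every energy below carries one convention: barriers are counted from the complex of the two partners; unless something else is named they are given in electronic energy, in the gas phase, at B3LYP-D3(BJ)/def2-SVP. And a word on the bonds: by bond order is meant the Wiberg bond order in the IAO basis, by charge the IAO charge.

Where, then, does the transition state lie? The transition state lies at 46% of the stretch of the path in which the bonds change. What is the distance from O5 to O3 there, and from O5 to S1, and does H5 still sit on O5? At 46% of the stretch of the path in which the bonds change the electronic energy at B3LYP-D3(BJ)/def2-SVP in the gas phase is 15.6 kcal/mol above the complex of the two partners, with S1-O5 at 2.06 Å (bond order 0.37), H5-O2 at 1.61 Å (0.16), O5-H5 at 1.02 Å (0.70), O5-O3 at 1.82 Å (0.49).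

What does the climb cost? The calculation gives a 15.6 kcal/mol barrier in electronic energy above the complex of the two partners at B3LYP-D3(BJ)/def2-SVP in the gas phase. Beside it stands a 24.0 kcal/mol barrier in electronic energy above the complex of the two partners at ωB97M-V/def2-TZVP//B3LYP-D3(BJ)/def2-SVP in the gas phase.

Is O5-O3 really out in front of S1-O5 at this saddle point? At the transition state, S1-O5 is less advanced than O5-O3. And against H5-O2? At the transition state, O5-O3 is further along than H5-O2. Against O5-H5? At the transition state, O5-H5 is less advanced than O5-O3. Do H5-O2 and O5-H5 stand level with each other? At the transition state, H5-O2 and O5-H5 are about equally far along. How much of the whole change in bond order has been made by then? The four forming and breaking bonds have made 27% of their change in bond order at the transition state, on average: by that measure (under 40% early, over 60% late) it is early; where it lies on the way, in per cent of the stretch, is another measure.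

A single snapshot proves little, so follow the whole path. Do the bonds change together or one after the other? Along the path O5-O3 changes before S1-O5, and along the path O5-O3 changes before H5-O2. What about O5-H5 against O5-O3? Along the path O5-H5 lags behind O5-O3. And the two bonds at H5? Along the path H5-O2 and O5-H5 change together. Where do O5-O3 and S1-O5 pass the middle of their change? O5-O3 reaches half of its change at 46% of the stretch of the path in which the bonds change, and S1-O5 reaches half of its change at 63% of that stretch. The path runs in one stage.

Which oxygen holds H5 near the close of the stretch, and what is left of O5-O3? At 98% of the stretch of the path in which the bonds change the electronic energy at B3LYP-D3(BJ)/def2-SVP in the gas phase is 23.3 kcal/mol below the complex of the two partners, with S1-O5 at 1.65 Å (bond order 0.99), H5-O2 at 1.01 Å (0.68), O5-H5 at 1.58 Å (0.17), O5-O3 at 2.25 Å (0.04). At 98% of that stretch the path is not yet at its end: the energy there lies 40.8 kcal/mol above the minimum at the product end of the path. The step comes out with a reaction energy of -64.1 kcal/mol in electronic energy between the minima at the two ends of the path at B3LYP-D3(BJ)/def2-SVP in the gas phase. Oxidised sulfur needs a larger basis than def2-SVP. On the same geometries the more reliable ωB97M-V/def2-TZVP gives this step a reaction energy of -77.8 kcal/mol.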